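Start with what hangs on the reacting atoms in `CC(N)[NH:7][CH3:5].[NH:1]=[CH2:3]>>CC(N)[NH:7][CH2:3][NH:1][CH3:5]`. In `[CH3:5][NH:7]C(C)N`, a geminal diamine, N7 carries three things as drawn: the methyl carbon C5, one hydrogen, and a carbon that bears a methyl group, a hydrogen and a primary amino group. The partner `[CH2:3]=[NH:1]` is methanimine, with the double bond C3-N1: C3 is a methylene end with two hydrogens, and N1 has one. A class means here the same pattern of bonds that form, break or change their order, between the same elements; its members are steps of two public data sets, computed anew.

Reading across the arrow, two bonds form, one breaks and one changes its order. C5 starts on N7 and ends on N1, so C5-N7 breaks and C5-N1 forms. The methylene carbon C3 picks up the nitrogen that C5 has left: C3-N7 forms. The double bond of the partner gives way in the same step, and C3-N1 drops to a single bond. At the saddle point the reacting atoms N7, C3, N1 and C5 form a ring of four atoms.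

Hydrogens are easy to lose track of here, so for the record: C5 has three on both sides of the arrow, C3 has two, and N1 and N7 have one each. All of the atoms are neutral as drawn, on both sides. The primary amino group and the carbon that carries it appear unchanged in the product.

What is new in `[CH3:5][NH:1][CH2:3][NH:7]C(C)N` is the methylene link C3 between N7 and N1, with N1 now bearing the methyl group C5.

Counted from the separated molecules: electronic energies, gas phase, geometries from B3LYP-D3(BJ)/def2-SVP throughout. This step's barrier is 73.4 kcal/mol at M06-2X/def2-TZVP and 72.6 kcal/mol at ωB97M-V/def2-TZVP: it moves by -0.8 kcal/mol. Of its class 106 steps are computed alike: for them that move has a median of -0.8 kcal/mol, and eight of ten lie between -1.7 kcal/mol and 0.0 kcal/mol: this step lies inside that span. The barrier at M06-2X/def2-TZVP with the class's median added came within 0.9 kcal/mol of the barrier at ωB97M-V/def2-TZVP in eight of ten or more of these steps: allow for as much on a next step of the class. For this step the sum is 72.6 kcal/mol and the barrier at ωB97M-V/def2-TZVP 72.6 kcal/mol: 0.0 kcal/mol apart, within the allowance; taken as it is, the barrier at M06-2X/def2-TZVP misses that at ωB97M-V/def2-TZVP by 0.8 kcal/mol; this step is itself among the 106 steps counted.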